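Which bonds have to be made and broken in `[F:6][C:8][F:7].O=[N+]([O-])c1cccc([C:2]#[C:9]c2ccccc2)c1>>O=[N+]([O-])c1cccc([C:2]2=[C:9](c3ccccc3)[C@:8]2([F:6])[F:7])c1`? The step drawn here, read from left to right, is an addition of a singlet carbene to an alkyne (a cyclopropene forms).

How many bonds change their drawn connection? Two bonds form, C8-C2 and C8-C9, and both end on the same carbon, C8. None breaks. Between the two alkyne carbons the link stays, and C2-C9 drops from a triple bond to a double bond.

What does the carbene bring to the step? In `[F:6][C:8][F:7]`, difluorocarbene, C8 has two neighbours, F6 and F7, and no third atom is bonded to it. No formal charge is drawn on any of its three atoms. F6 and F7 stay on C8 in the drawn product.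

What does the alkyne carry at its two ends? In `O=[N+]([O-])c1cccc([C:2]#[C:9]c2ccccc2)c1`, C2 and C9 are joined by the triple bond, and each bears one benzene ring and no hydrogen. The ring on C2 also carries a nitro group, meta to the alkyne, drawn with a formal plus charge on nitrogen and a formal minus charge on one oxygen. The ring on C9 is a plain phenyl group. That nitro group is the one difference drawn between the two ends of the triple bond.

What is new in the product? In `O=[N+]([O-])c1cccc([C:2]2=[C:9](c3ccccc3)[C:8]2([F:6])[F:7])c1`, a three-membered ring of C2, C9 and C8 has closed, a cyclopropene with its double bond between C2 and C9. C8 now bears four atoms: F6, F7, C2 and C9. Each of C2 and C9 keeps its benzene ring, now as a substituent on the double bond of the new ring.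

Geometries from B3LYP-D3(BJ)/def2-SVP; on them electronic energies in the gas phase, barriers from the complex of the two partners. Counted from the separated molecules this step's barrier at B3LYP-D3(BJ)/def2-SVP is 0.5 kcal/mol: the two first bind to a complex 5.0 kcal/mol below them, and it is from that complex that the climb to the saddle point starts; so the barriers here count from it. Keep basis-set superposition in mind: with a double-zeta basis, partners that sit close use each other's basis functions, so the complex and the saddle point both come out a few kcal/mol too low relative to the separated molecules.

+4.1 kcal/mol: by so much this step's barrier moves from B3LYP-D3(BJ)/def2-SVP, 5.5 kcal/mol, to ωB97M-V/def2-TZVP, 9.6 kcal/mol. Of its class 111 steps are computed alike: for them that move has a median of +3.5 kcal/mol, and eight of ten lie between +2.4 kcal/mol and +5.5 kcal/mol: this step lies inside that span. What to allow for on a next step of this class computed alike: 2.0 kcal/mol around the barrier at B3LYP-D3(BJ)/def2-SVP with the class's median added, as in eight of ten or more of these steps. This step's own sum, 9.0 kcal/mol, misses its barrier at ωB97M-V/def2-TZVP by 0.6 kcal/mol: within the allowance; taken as it is, the barrier at B3LYP-D3(BJ)/def2-SVP misses that at ωB97M-V/def2-TZVP by 4.1 kcal/mol; this step is itself among the 111 steps counted.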